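`C[C:5](C)=[C:8]=O.CC(C)OC[C:1]#[CH:9]`

The bonds to be made are C5-C1 and C8-C9, and the bonds to be reduced in order are C5-C8 and C9-C1; you can read all four off the reaction as drawn: `C[C:5](C)=[C:8]=O.CC(C)OC[C:1]#[CH:9]>>CC(C)OC[C:1]1=[CH:9][C:8](=O)[C:5]1(C)C`. As drawn, from left to right, this step is a [2+2] cycloaddition of a ketene with an alkyne to a cyclobutenone.

What is the ketene here? It is `C[C:5](C)=[C:8]=O`. C8 has a double bond to C5 and a double bond to oxygen, and it bears no hydrogen. C5 carries two methyl groups and has no hydrogen either.

And the alkyne? It is `CC(C)OC[C:1]#[CH:9]`, with a triple bond between C1 and C9. C9 is the terminal carbon and bears one hydrogen. C1 bears a methylene group, and that methylene group is tied through an ether oxygen to an isopropyl group. None of the bonds in this side chain changes.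

Which carbon pairs with which? C5, the carbon with the two methyl groups, is joined to C1, the alkyne carbon with the side chain. C8, the carbon with the oxygen, is joined to C9, the terminal carbon. C5-C8 drops to a single bond. C9-C1 drops to a double bond. The double bond from C8 to oxygen stays as drawn.

What is new in the product, `CC(C)OC[C:1]1=[CH:9][C:8](=O)[C:5]1(C)C`? It has a four-membered ring of carbon atoms, made up of C1, C9, C8 and C5. The ring holds a ketone at C8, a quaternary carbon at C5 and a carbon-carbon double bond between C1 and C9.

B3LYP-D3(BJ)/def2-SVP for energies, geometries and harmonic frequencies alike, ideal gases at 298.15 K and 1 atm each; in this class two molecules meet at the saddle point, and barriers count from the separated molecules. The Gibbs free energy of activation is the electronic barrier plus the changes in zero-point energy and thermal enthalpy, plus the entropy term, which is minus the temperature times the change in entropy. A correction of +12.1 kcal/mol leads from 18.1 kcal/mol in electronic energy to 30.2 kcal/mol in free energy. The entropy term alone comes to +12.3 kcal/mol: at the saddle point two molecules move as one unit, and free motion has turned into vibration. Four in five of 70 counted reactions of the class show a correction from +10.2 kcal/mol to +13.6 kcal/mol, median +11.9 kcal/mol; here it lies inside that range. Adding 11.9 kcal/mol to the electronic barrier of each of these reactions gave the one in free energy to within 1.7 kcal/mol in at least four cases in five: the margin to keep. For this reaction the sum is 30.0 kcal/mol, the computed barrier 30.2 kcal/mol: a gap of 0.2 kcal/mol, inside the margin.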